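I start at the reactant end of the path, where every bond is still as drawn. Here is the step: `O=C[C:9](/[CH:8]=[CH:3]/CCCC[CH:7]=[CH2:5])=[CH2:4]>>O=C[C:9]1=[CH:8][C@@H:3]2CCCC[C@H:7]2[CH2:5][CH2:4]1`. As drawn, from left to right, this step is an intramolecular Diels-Alder reaction.

Now I read the atoms one by one. C9 carries the aldehyde group. C9 is double-bonded to C4, a methylene end. C9 is also single-bonded to C8, and C8 is double-bonded to C3. That gives me four carbons in a row, C4, C9, C8 and C3, with double, single and double bonds along them. From C3 a tether of four methylene groups runs to C7. C7 is double-bonded to C5, the other methylene end. The molecule holds three carbon-carbon double bonds and one carbon-oxygen double bond. I commit to that count.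

Next I turn to the product side. Two bonds form: C3-C7 and C4-C5. C3 and C7 are already linked through the tether, so C3-C7 closes a ring. C4-C5 closes a ring as well. The product as drawn holds two six-membered rings that share one bond. The drawn bonds between the reacting atoms shift too. C8-C9 rises to a double bond. C3-C8 drops to a single bond. C9-C4 drops to a single bond. C7-C5 drops to a single bond. The aldehyde group stays on C9 in the drawing, and the tether stays whole.

That settles the bookkeeping from the drawing. For the path itself I turn to the calculation, and I fix my terms: energies are given in electronic energy at B3LYP-D3(BJ)/def2-SVP in the gas phase and a barrier is counted from the minimum at the reactant end of the path, unless something else is named. For the bonds, the bond orders are of Wiberg's kind, in the IAO basis and the charges are IAO charges.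

Where along the path does the transition state lie? The transition state comes at 42% of the stretch of the path in which the bonds change. I look at C3-C7 and C4-C5 at that saddle point. At 42% of the stretch of the path in which the bonds change, the electronic energy at B3LYP-D3(BJ)/def2-SVP in the gas phase is 13.5 kcal/mol above the minimum at the reactant end of the path, with C3-C7 at 2.46 Å (bond order 0.24), C4-C5 at 2.16 Å (0.40). The ring fusion at this saddle point is trans.

How high is the barrier from the reactant end? The calculation gives a barrier of 13.5 kcal/mol above the minimum at the reactant end of the path, in electronic energy at B3LYP-D3(BJ)/def2-SVP in the gas phase. Beside it stands a barrier of 19.0 kcal/mol above the minimum at the reactant end of the path, in electronic energy at ωB97M-V/def2-TZVP//B3LYP-D3(BJ)/def2-SVP in the gas phase.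

Is this transition state early or late? Early or late is judged here by the bond orders: on average the two forming bonds have come 32% of their way at the transition state (early under 40%, late over 60%), which makes it early; the place on the way, in per cent of the stretch, is a second measure. Along the path the bonds change in one stage.

Then I look at C3-C7 and C4-C5 again. At 76% of the stretch of the path in which the bonds change, the electronic energy at B3LYP-D3(BJ)/def2-SVP in the gas phase is 6.6 kcal/mol below the minimum at the reactant end of the path, with C3-C7 at 2.12 Å (bond order 0.69), C4-C5 at 1.71 Å (0.90). The path goes on beyond the point at 76% of that stretch: the energy there is still 34.6 kcal/mol above the minimum at the product end of the path. The calculation gives a reaction energy that comes to -41.2 kcal/mol between the minima at the two ends of the path, in electronic energy at B3LYP-D3(BJ)/def2-SVP in the gas phase.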